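`COC(=O)[C:2](C#N)=[N+:9]=[N-:6].C[C:3]#[C:8]CO`

Two bonds have to be made here: C2-C8 forms and N6-C3 forms. No bond is cut outright. The partners are the diazo compound `COC(=O)[C:2](C#N)=[N+:9]=[N-:6]` and the alkyne `C[C:3]#[C:8]CO`, and what comes out is `COC(=O)[C@:2]1(C#N)[N:9]=[N:6][C:3](C)=[C:8]1CO`.

Reading the drawings is simple enough. C2 is the carbon that carries the methyl ester group and the cyano group, and it is tied to N9, which in turn is tied to the end nitrogen N6. On the alkyne, C3 bears the methyl group and C8 bears the hydroxymethyl group. C2 goes to C8 and N6 goes to C3, so a ring closes, made up of C2, N9, N6, C3 and C8. Within it, C2-N9 drops to a single bond. The triple bond of the alkyne ends as the double bond of the ring. C2 ends up with four different neighbours: the ester, the cyano group, N9 and C8.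

What I want to know as the person who has to run this is plain. Where do the atoms stand at the start of the stretch in which the bonds change, and what has it cost to be there? Where on the path does the top of the hill lie? How high is it? And does either of the two new bonds get further than its partner by the time the top is reached?

Two conventions come before any number. For the bonding, bond orders are Wiberg bond orders in the IAO basis and charges are IAO charges. For the energetics, energies are given in electronic energy at B3LYP-D3(BJ)/def2-SVP in the gas phase, unless something else is named, and a barrier is counted from the complex of the two partners.

Look at the two gaps that must close, from C2 across to C8 and from N6 across to C3. In the calculation, at 2% of the stretch of the path in which the bonds change the electronic energy at B3LYP-D3(BJ)/def2-SVP in the gas phase is 15.5 kcal/mol above the complex of the two partners, with C2-C8 at 2.62 Å (bond order 0.05), N6-C3 at 2.50 Å (0.07).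

The next thing to locate is the summit. According to the computed path, the transition state comes at 35% of the stretch of the path in which the bonds change, and judged by how far the bond changes have come, the transition state is early. On the question of the two new bonds, N6-C3 and C2-C8 are about equally far along at the transition state. As for the overall course, the path runs in one stage.

Now move on past the summit and look at the same two contacts again, along with the energy. There, at 73% of the stretch of the path in which the bonds change the electronic energy at B3LYP-D3(BJ)/def2-SVP in the gas phase is 3.8 kcal/mol above the complex of the two partners, with C2-C8 at 1.90 Å (bond order 0.72), N6-C3 at 1.73 Å (0.81).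

That leaves the height of the hill itself. The path's own summit stands for a 23.7 kcal/mol barrier in electronic energy above the complex of the two partners at B3LYP-D3(BJ)/def2-SVP in the gas phase. On the same geometries, the second method returns a 26.5 kcal/mol barrier in electronic energy above the complex of the two partners at ωB97M-V/def2-TZVP//B3LYP-D3(BJ)/def2-SVP in the gas phase.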